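In `COC(=O)[C:8]1=[C:5](c2ccc(C#N)cc2)[C@H:4]2O[C@@H:2]1[CH:9]=[CH:3]2>>COC(=O)[c:8]1[c:5](-c2ccc(C#N)cc2)[cH:4]o[cH:2]1.[CH:3]#[CH:9]` two bonds have to be broken, C4-C3 and C2-C9, and no bond forms between atoms that were apart. The reactant is a bicycle of seven ring atoms: a six-membered carbocycle running C2, C8, C5, C4, C3, C9, spanned by an oxygen bridge between C2 and C4. These two carbons are the bridgeheads, and each carries one hydrogen. The carbocycle holds two double bonds as drawn. C5-C8 bears the substituents, the methyl ester group on C8 and the para-cyanophenyl group on C5, whereas C9-C3 carries hydrogen alone. The bridge divides the bicycle into two five-membered rings that share the oxygen and both bridgeheads: one contains C8 and C5, the other C9 and C3. Reading the arrow from the structures, the ring with C8 and C5 is the one that survives, and it ends up as the furan. The ring with C9 and C3 is the one that opens: C4-C3 and C2-C9 break, and C3 and C9 leave as acetylene. C9-C3, double as drawn in the reactant, is a triple bond in the acetylene. The furan needs its own reorganisation: C4-C5 and C8-C2 rise to double bonds, and C5-C8 drops to a single bond. Each of the six bonds of the carbocycle is thus among the changes, while the two bonds from the oxygen to the bridgeheads are present on both sides of the arrow. The substituents stay where they were drawn, on C8 and C5. How high is the saddle point that separates the bicycle from the two products?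

Each number in a solvent rests on single points at the gas-phase geometries, in electronic energy at B3LYP-D3(BJ)/def2-SVP, and is set against the gas phase; the barrier is counted from the minimum at the reactant end of the path; up to 0.5 kcal/mol counts as about the same. The calculation gives this step a barrier of 37.5 kcal/mol in the gas phase. In acetonitrile the conductor-like model raises the barrier by 0.1 kcal/mol and SMD raises it by 1.3 kcal/mol: the first counts as about the same as in the gas phase. In toluene the conductor-like model raises the barrier by 0.1 kcal/mol and SMD raises it by 1.5 kcal/mol: the first counts as about the same as in the gas phase. In the conductor-like model the barrier comes out about the same in acetonitrile and in toluene: 0.0 kcal/mol apart. The bridging oxygen stays bonded to C2 and C4 at both ends of the path. The charges are IAO charges. The labelled atoms are the bridgehead carbons C2 and C4, the ring carbons C5 and C8 and the hydrogen-bearing alkene carbons C3 and C9, and at them C4-C3 and C2-C9 break, C4-C5 and C8-C2 rise to double bonds, C5-C8 drops to a single bond and C9-C3 becomes a triple bond. The labelled atoms bear about as much charge, whatever its sign, at the transition state as at the reactant end of the path. Of every 100 steps computed alike whose labelled atoms bear about as much charge, signs aside, at the transition state, acetonitrile in the conductor-like model lowers the barrier in 48, leaves it about the same in 35 and raises it in 17: this step is one of the 35 with about the same barrier; in SMD acetonitrile raises this step's barrier.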